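The azide `COC(=O)[N:1]=[N+:9]=[N-:4]` carries an ester group on N1, while N4 at the other end of the chain is a bare terminal nitrogen and N9 stands between the two. The alkene `CCO[C:6]1=[CH:5]CCC1` has an ethoxy group on C6 and a hydrogen on C5, and both of these carbons belong to a five-membered carbon ring. Each end of the azide can bond to either alkene carbon, so two paths start from the same two molecules. One, named ethoxy-bearing carbon at terminal nitrogen, forms N1-C5 and N4-C6: `COC(=O)[N:1]=[N+:9]=[N-:4].CCO[C:6]1=[CH:5]CCC1>>CCO[C@@:6]12CCC[C@@H:5]1[N:1](C(=O)OC)[N:9]=[N:4]2`. The other, named ethoxy-bearing carbon at substituted nitrogen, forms N1-C6 and N4-C5: `COC(=O)[N:1]=[N+:9]=[N-:4].CCO[C:6]1=[CH:5]CCC1>>CCO[C@:6]12CCC[C@H:5]1[N:4]=[N:9][N:1]2C(=O)OC`. In the product of the terminal-nitrogen path, N1 keeps its ester group and is bonded to C5, and C6 bears both the ethoxy group and N4. In the product of the substituted-nitrogen path, N1 and the ethoxy group share C6, and N4 is bonded to C5, which keeps its hydrogen. In each product C5-C6 drops to a single bond, and N1-N9 drops to a single bond as well. On each path the reacting atoms N1, N9, N4, C5 and C6 form a ring of five atoms at the transition state, and the new ring shares C5 and C6 with the carbon ring.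

The forecaster reasoned that the ethoxy oxygen would push electron density through C6 onto C5, making C5 the nucleophilic carbon. The forecaster reasoned that N4 would be the electrophilic end of the dipole, since the ester group on N1 would pull density from the chain. The forecaster thought that C6 could carry positive charge with help from the ethoxy oxygen. The forecaster argued that C5 should attack N4 and that C6 should bond to N1. The forecaster thought that the opposite sense of addition would mismatch both ends, with C5 going to the less electrophilic N1 and N4 going to the less electron-rich C6. The forecaster expected that the ethoxy-bearing carbon at substituted nitrogen path would have the lower barrier, and that the gap between the two barriers would be clear.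

Unless something else is named, an energy here is an electronic energy at ωB97M-V/def2-TZVP on geometries from B3LYP-D3(BJ)/def2-SVP in the gas phase and a barrier is counted from the separated molecules. The blind forecast that the ethoxy-bearing carbon at substituted nitrogen path would have the lower barrier holds: the barrier in electronic energy above the separated molecules at ωB97M-V/def2-TZVP//B3LYP-D3(BJ)/def2-SVP in the gas phase on the ethoxy-bearing carbon at terminal nitrogen path, 24.2 kcal/mol, is higher than that on the ethoxy-bearing carbon at substituted nitrogen path, 15.2 kcal/mol. On the size of the gap, the blind forecast of 4.0 kcal/mol for the gap by which the ethoxy-bearing carbon at substituted nitrogen path would lie below the other, both barriers taken in electronic energy above the separated molecules at ωB97M-V/def2-TZVP//B3LYP-D3(BJ)/def2-SVP in the gas phase, came out 5.0 kcal/mol too small. In the calculation, the ethoxy-bearing carbon at substituted nitrogen path is favoured over the ethoxy-bearing carbon at terminal nitrogen path, of the paths computed, and the barrier in electronic energy above the separated molecules at ωB97M-V/def2-TZVP//B3LYP-D3(BJ)/def2-SVP in the gas phase of the ethoxy-bearing carbon at terminal nitrogen path lies 9.0 kcal/mol above that of the ethoxy-bearing carbon at substituted nitrogen path. Between the two products, the reaction energy in electronic energy between the separate, relaxed molecules of the two sides at ωB97M-V/def2-TZVP//B3LYP-D3(BJ)/def2-SVP in the gas phase on the ethoxy-bearing carbon at substituted nitrogen path, -33.7 kcal/mol, and that on the ethoxy-bearing carbon at terminal nitrogen path, -33.4 kcal/mol, are about the same.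

What sets the two transition states apart can be read from the forming bonds. By bond order is meant the Wiberg bond order in the IAO basis, at B3LYP-D3(BJ)/def2-SVP. Taking the forming bonds of one path, N1-C5 has made 30% of its change in bond order at the transition state of the ethoxy-bearing carbon at terminal nitrogen path, and N4-C6 has made 31% of its change in bond order. Turning to the other path, N1-C6 has made 17% of its change in bond order at the transition state of the ethoxy-bearing carbon at substituted nitrogen path, and N4-C5 has made 40% of its change in bond order. N4-C5 is further along than N1-C6 at the transition state of the ethoxy-bearing carbon at substituted nitrogen path. For the balance between the two forming bonds of each path, the synchronicity at the transition state of the ethoxy-bearing carbon at terminal nitrogen path, 0.98, is larger than that at the transition state of the ethoxy-bearing carbon at substituted nitrogen path, 0.59. For their average progress, the mean share of their change in bond order that the two forming bonds have made at the transition state of the ethoxy-bearing carbon at substituted nitrogen path, 28%, and that at the transition state of the ethoxy-bearing carbon at terminal nitrogen path, 30%, are about the same. As for the position of the saddle points along the paths, the transition state is early in both paths. For a second look at the barriers, the barrier in electronic energy above the separated molecules at B3LYP-D3(BJ)/def2-SVP in the gas phase on the ethoxy-bearing carbon at terminal nitrogen path, 15.9 kcal/mol, is higher than that on the ethoxy-bearing carbon at substituted nitrogen path, 7.0 kcal/mol.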